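How far does the barrier of this step depend on the calculation behind it? Let us start with the drawing, where the groups on and next to the reacting atoms can be read straight off: `CC(C)(C)/[C:5](=[CH:4]/[CH:9]=[N:2]/C)[O:3][C:1](C)=O>>CC(C)(C)[C:5](/[CH:4]=[CH:9]\[N:2](C)[C:1](C)=O)=[O:3]`. As drawn, from left to right, this step is a 1,5-shift of an acyl group from oxygen to nitrogen.

Take the reactant atom by atom. C5 carries a tert-butyl group and O3, and a double bond joins it to C4. C4 and C9 each bear one hydrogen, and a single bond links them. C9 is doubly bonded to N2, and N2 bears a methyl group. O3 is bonded to C5 on one side and to C1 on the other. C1 is the carbonyl carbon of an acetyl group: it bears a methyl group and a carbonyl oxygen. That oxygen carries no label and stays a carbonyl oxygen on both sides of the arrow. The reactant is therefore an enol ester at one end of an open chain of five atoms, O3, C5, C4, C9 and N2, and an imine at the other end.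

Now compare the two sides of the arrow. One bond forms: N2-C1 is the new bond. One bond breaks: O3-C1 is lost. Inside the chain, C9-C4 rises to a double bond and C5-O3 rises to a double bond. N2-C9 drops to a single bond and C4-C5 drops to a single bond.

The product holds an amide and a ketone: N2 now bears the acetyl group, and O3 is the ketone oxygen on C5.

The geometries come from B3LYP-D3(BJ)/def2-SVP; the barriers, electronic energies in the gas phase, count from the reactant at its lowest located minimum. At M06-2X/def2-TZVP this step's barrier is 10.0 kcal/mol, at ωB97M-V/def2-TZVP 9.5 kcal/mol: a move by -0.5 kcal/mol. Of its class 96 steps are computed alike: for them that move has a median of -0.8 kcal/mol, and eight of ten lie between -1.8 kcal/mol and -0.5 kcal/mol: this step lies at the upper edge of that span. The barrier at M06-2X/def2-TZVP with the class's median added came within 1.0 kcal/mol of the barrier at ωB97M-V/def2-TZVP in eight of ten or more of these steps: allow for as much on a next step of the class. On this step itself 10.0 kcal/mol with the median added gives 9.2 kcal/mol, 0.3 kcal/mol from the 9.5 kcal/mol at ωB97M-V/def2-TZVP: within that allowance; with nothing added the two barriers lie 0.5 kcal/mol apart; this step is itself among the 96 steps counted.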